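`[Pd:4]<-1([c:3]2c(c(C)c(nc2)C[S@+](c2nc3cscc3[nH]2)[O-])OC)(<-[P:6](C(C)C)(C(C)C)C(C)C)(<-[CH2:2]=[CH2:5]1)[Br:1]`

A: The organic partner is a pyridine ring, held on Pd4 through its carbon C3. Next to C3 stands the ring carbon with the methoxy group, then the one with the methyl group, then the one with a methylene link to a sulfinyl sulfur, and that sulfur carries an imidazole ring fused to a thiophene ring.
`[Pd:4]<-1([c:3]2c(c(C)c(nc2)C[S@+](c2nc3cscc3[nH]2)[O-])OC)(<-[P:6](C(C)C)(C(C)C)C(C)C)(<-[CH2:2]=[CH2:5]1)[Br:1]>>[Pd:4]<-1(<-[P:6](C(C)C)(C(C)C)C(C)C)([Br:1])[CH2:2][CH2:5][c:3]12cnc(C[S@@+]([O-])c1[nH]c3c(n1)csc3)c(c2OC)C`
B: The change drawn is an insertion of an alkene into a bond between palladium and an aryl carbon.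
A: What else sits on the metal?
B: In the starting complex Pd4 holds triisopropylphosphine and bromide. The ethene unit C2-C5 completes the set, held side-on. Energies and structures stem from the neural network potential OrbMol v2.
A: Which atoms take part in the change?
B: In the drawing C3-C5 forms while Pd4-C5 breaks, Pd4-C3 loosens and C2-C5 drops from a double to a single bond. The final form carries the chain Pd4-C2-C5-C3, with the pyridine ring attached at C3.
A: The drawing leaves some questions open. Which atoms lie opposite each other on the metal?
B: On Pd4, C3 lies opposite Br1 at the start and C2 opposite P6 at the end, and no rearranged form was examined.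
A: How does the alkene lie at the start?
B: At the start the alkene already lies in the plane of the other ligands, and the cost of turning it from an upright form is not counted.
A: And does C3 leave the metal at the end?
B: At the end C3 still fills a site on Pd4, and the drawing gives this looser hold as an arrow.
A: Now the shape at the three points. How do the aryl carbon and the alkene carbon come together?
B: C3-C5 runs from 2.69 Å in the starting form to 1.91 Å at the top of the barrier and to 1.52 Å in the final form.
A: What happens to the bond from the metal to the aryl carbon?
B: In the starting form Pd4-C3 is 2.01 Å, at the top of the barrier 2.14 Å.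
A: And the alkene carbons on the metal?
B: Pd4-C5 measures 2.40 Å at the top of the barrier, against 2.38 Å in the starting form and 2.62 Å in the final form. At the top of the barrier Pd4-C2 is 2.07 Å, in the final form 2.02 Å.
A: What happens inside the alkene unit?
B: At the top of the barrier C2-C5 comes to 1.43 Å; it is 1.35 Å in the starting form and 1.51 Å in the final form.
A: What about the phosphine and the bromide?
B: Pd4-P6 goes from 2.31 Å through 2.37 Å at the top of the barrier to 2.43 Å. In the starting form Pd4-Br1 is 2.54 Å, at the top of the barrier 2.47 Å, in the final form 2.45 Å. At the top of the barrier the angle P6-Pd4-Br1 comes to 89°; it is 87° in the starting form and 90° in the final form. OrbMol v2 imitates ωB97M-V/def2-TZVPD, and a small network taught at that level on similar steps corrected the electronic energies.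
A: What, then, are the energies?
B: The measure is gas-phase electronic energy, from the first minimum. The step passes through a saddle point 16.7 kcal/mol above the start. The barrier belongs to one initial conformer.
A: And where does it end?
B: Counted from the start, the final form is 1.4 kcal/mol lower. The final form faces a return barrier of 18.1 kcal/mol. Only this one step of the cycle was computed.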